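What could the forecaster see? It had the structures, the bonds that change, the level, the medium and the question asked. It had no number of the calculation.

What do the structures themselves say? Partner A is `C=[C:1]=[CH:8][CH:7](C)N`, which bears C1, H7, C7 and C8, and partner B is `[CH2:4]=[O:5]`, which bears C4 and O5. C7 carries a methyl group and an amino group beside H7. Two bonds form and one breaks: C4-C1 and O5-H7 form, and C7-H7 breaks. C1-C8 drops to a single bond, C7-C8 rises to a double bond and C4-O5 drops to a single bond. The reacting atoms form a ring of six atoms.

How high should the barrier be? The forecaster reasoned that the nitrogen lone pair would donate into the positive character building along the allylic framework. It reasoned that this donation would stabilise the charge separation of the transition state. The forecaster judged C4 strongly electrophilic. It concluded that the barrier would lie below that of a plain alkene with formaldehyde.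

What should the changing bonds look like at the transition state? The forecaster expected the formation of C4-C1 to lead and the hydrogen transfer to lag. It expected C7-H7 to be only modestly stretched.

Where should the transition state stand between reactant and product? The forecaster thought the step quite exothermic. It reasoned that this would balance against an advanced C4-C1 contact and an early hydrogen transfer. It concluded that the transition state would be central.

How high is the barrier in the calculation? Energies are given in electronic energy at ωB97M-V/def2-TZVP//B3LYP-D3(BJ)/def2-SVP in the gas phase, unless something else is named, and a barrier is counted from the separated molecules. Keeping the structures of the saddle point and of the minima on both sides as B3LYP-D3(BJ)/def2-SVP gave them, the barrier in electronic energy above the separated molecules in the gas phase is 17.7 kcal/mol at B3LYP-D3(BJ)/def2-SVP, 24.4 kcal/mol at M06-2X/def2-TZVP and 25.4 kcal/mol at ωB97M-V/def2-TZVP. The blind forecast of 20.0 kcal/mol for the barrier in electronic energy above the separated molecules at ωB97M-V/def2-TZVP//B3LYP-D3(BJ)/def2-SVP in the gas phase lies 5.4 kcal/mol under the calculated value.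

What goes into that climb? Each partner has to change shape on the way to the saddle point. The electronic distortion energy of partner B at B3LYP-D3(BJ)/def2-SVP in the gas phase, 8.6 kcal/mol, is smaller than that of partner A, 29.2 kcal/mol. Against this cost stands an electronic interaction energy of -20.2 kcal/mol between the two distorted partners at the transition state at B3LYP-D3(BJ)/def2-SVP in the gas phase.

What do the bonds look like at the saddle point? The optimised structure, with a single imaginary frequency of 853i cm-1, has a C4-C1 distance of 2.10 Å at the transition state. The forecast of 2.05 Å for C4-C1 is 0.05 Å shorter than the calculated value and counts as a hit. The breaking bond shows a C7-H7 distance of 1.11 Å at the reactant end of the path and a C7-H7 distance of 1.25 Å at the transition state. The forecast of 1.30 Å for C7-H7 is 0.05 Å longer than the calculated value and counts as a hit. The third bond of the transfer, O5-H7, stands at an O5-H7 distance of 1.41 Å, with an O5-H7 distance of 0.97 Å at the product end of the path.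

What passes between the two molecules? Next come the frontier orbitals of the two partners. The gap from the HOMO of partner A to the LUMO of partner B at B3LYP-D3(BJ)/def2-SVP, 5.1 eV, is smaller than the gap from the HOMO of partner B to the LUMO of partner A at B3LYP-D3(BJ)/def2-SVP, 7.7 eV. By bond order is meant the Wiberg bond order in the IAO basis, by charge the IAO charge, at B3LYP-D3(BJ)/def2-SVP. Partner A has given up 0.22 e of charge at the transition state, and partner B has taken up 0.22 e of charge at the transition state.

Where, then, does the saddle point stand on the path? C4-C1 has covered 40% of the way to its product bond order at the transition state, and C7-H7 has covered 40% of the way to its product bond order. O5-H7 has covered 33% of the way to its product bond order. On average the three forming and breaking bonds stand at 37% of their change in bond order. The blind forecast that the transition state would be central does not hold: the transition state is early.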